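`C[Si](C)(C)[N:1]=[N+:2]=[N-:4].COC(=O)[CH:7]=[CH2:6]`

Five reacting atoms make up the ring in which the bonds change at the saddle point: N1, N2, N4, C7 and C6, in the reaction `C[Si](C)(C)[N:1]=[N+:2]=[N-:4].COC(=O)[CH:7]=[CH2:6]>>COC(=O)[C@@H:7]1[N:4]=[N:2][N:1]([Si](C)(C)C)[CH2:6]1`. As drawn, from left to right, this step is a 1,3-dipolar cycloaddition of an azide to an alkene.

The azide `C[Si](C)(C)[N:1]=[N+:2]=[N-:4]` is trimethylsilyl azide. A silicon atom carries three methyl groups and is bonded to N1, and the unbranched chain of three nitrogens runs from N1 through N2 out to N4. As drawn, N1-N2 and N2-N4 are both double bonds, N2 bears a formal plus charge and N4 a formal minus charge. N4 is the terminal nitrogen and carries no substituent.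

The alkene `[CH2:6]=[CH:7]C(=O)OC` is methyl acrylate. C6 is its methylene end, with two hydrogens and a double bond to C7. C7 bears one hydrogen and the ester group, whose carbonyl carbon is bonded directly to C7 and carries a methoxy group.

Two bonds form. N1-C6 joins the nitrogen that bears the silyl group to the methylene end of the alkene. N4-C7 joins the terminal nitrogen to the carbon that bears the ester group. C6-C7 drops to a single bond, and N1-N2 drops to a single bond. N2-N4 is drawn as a double bond on both sides of the arrow.

New in the product `COC(=O)[C@H:7]1[CH2:6][N:1]([Si](C)(C)C)[N:2]=[N:4]1` is a five-membered ring of three nitrogens and two carbons, neutral as drawn, with the formal charges of the azide gone. N1 now bears the silyl group, N2 and C6. C6 is a ring methylene between N1 and C7. C7 is a stereocentre as drawn, bearing N4, C6, the ester group and one hydrogen.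

Both barriers count from the separated molecules, at B3LYP-D3(BJ)/def2-SVP, with geometries and harmonic frequencies of that level, as ideal gases at 298.15 K and 1 atm each; in this class two molecules meet at the saddle point. The Gibbs free energy of activation is the electronic barrier plus the changes in zero-point energy and thermal enthalpy, plus the entropy term, which is minus the temperature times the change in entropy. A correction of +14.8 kcal/mol leads from 11.8 kcal/mol in electronic energy to 26.6 kcal/mol in free energy. By itself the entropy term is +14.2 kcal/mol: two molecules that moved freely are one unit at the saddle point, and that motion is now vibration. 470 reactions of the class are counted: their median correction is +13.9 kcal/mol, and four of five run from +12.9 kcal/mol to +15.1 kcal/mol; here it lies inside that range. A margin of 1.2 kcal/mol around the electronic barrier plus 13.9 kcal/mol took in at least four in five of these reactions: keep it for a further reaction. 11.8 kcal/mol plus 13.9 kcal/mol makes 25.7 kcal/mol; computed: 26.6 kcal/mol; the gap, 0.9 kcal/mol, lies inside the margin.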